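What sits on the reacting atoms? In the diene `[CH2:5]=[CH:8]/[CH:1]=[CH:7]\OC` a methoxy group stands on the terminal carbon C7, and the chain runs on through C1 and C8 to the unsubstituted methylene end C5. In `[CH2:3]=[CH:2]C=O` the aldehyde group stands on C2, and C3 is a plain methylene end.

Which bonds must change to reach `CO[C@H:7]1[CH:1]=[CH:8][CH2:5][C@H:2](C=O)[CH2:3]1`? C5-C2 forms and C7-C3 forms, so a six-membered ring closes. C8-C1 rises to a double bond, while C5-C8, C1-C7 and C2-C3 each drop to a single bond. The reacting atoms form a ring of six atoms at the transition state, whose shape is endo, with the enal s-cis.

How high would one place the climb from the structures alone? The forecaster reasoned that the methoxy group makes the diene a donor and that the aldehyde group makes the enal an acceptor. It reasoned that the donor character should be strongest at C5 and the acceptor character strongest at C3. The forecaster judged the pairing of C5 with C2 to be the poorer match, so it expected a barrier above that of the other orientation. The forecaster thought that the cis placement of the methoxy group would cost further energy. For the reaction energy it expected a strongly favourable ring closure, since two pi bonds would become two sigma bonds. The forecaster thought that the lost conjugation of the methoxy group with the diene would take a little away from this.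

What convention do the energies use? Throughout, what follows is electronic energy at ωB97M-V/def2-TZVP on geometries from B3LYP-D3(BJ)/def2-SVP in the gas phase wherever nothing else is named, with each barrier counted from the separated molecules.

How high is the saddle point from that zero? The computed value is a 20.4 kcal/mol barrier in electronic energy above the separated molecules at ωB97M-V/def2-TZVP//B3LYP-D3(BJ)/def2-SVP in the gas phase. The blind forecast of 17.5 kcal/mol for the barrier in electronic energy above the separated molecules at ωB97M-V/def2-TZVP//B3LYP-D3(BJ)/def2-SVP in the gas phase was 2.9 kcal/mol too low.

What does the ring closure give back? The two sides are separated by a -43.1 kcal/mol reaction energy in electronic energy between the separate, relaxed molecules of the two sides at ωB97M-V/def2-TZVP//B3LYP-D3(BJ)/def2-SVP in the gas phase. On this quantity, the blind forecast of -37.0 kcal/mol for the reaction energy in electronic energy between the separate, relaxed molecules of the two sides at ωB97M-V/def2-TZVP//B3LYP-D3(BJ)/def2-SVP in the gas phase was 6.1 kcal/mol too high.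

What if the count starts from the two partners already associated? Then the same saddle point stands for a 21.1 kcal/mol barrier in electronic energy above the complex of the two partners at ωB97M-V/def2-TZVP//B3LYP-D3(BJ)/def2-SVP in the gas phase.

What do other levels make of the same geometries? Side by side, on the geometries optimised at B3LYP-D3(BJ)/def2-SVP, the saddle point's and those of the minima on both sides, the barrier in electronic energy above the separated molecules in the gas phase comes to 13.6 kcal/mol at B3LYP-D3(BJ)/def2-SVP, 17.9 kcal/mol at B3LYP-D3(BJ)/def2-TZVP, 19.4 kcal/mol at M06-2X/def2-TZVP and 20.4 kcal/mol at ωB97M-V/def2-TZVP.

Does a surrounding medium matter to the climb? For acetonitrile, going from the gas phase to the SMD (solvation model based on density) continuum model of acetonitrile at B3LYP-D3(BJ)/def2-SVP, in electronic energy, moves the barrier, counted from the separated molecules, by 0.1 kcal/mol, which counts as about the same. For toluene, going from the gas phase to the SMD (solvation model based on density) continuum model of toluene at B3LYP-D3(BJ)/def2-SVP, in electronic energy, moves the barrier, counted from the separated molecules, by 0.2 kcal/mol, which counts as about the same.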